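This case concerns two small partners, and the drawn structures already say a good deal about where the chemistry must happen. In `[BH3-:7][NH3+:6]` the boron atom B7 carries three hydrogens, among them H7, and is joined to the nitrogen atom N6, which also carries three hydrogens, among them H6. The formal charges stand on these two atoms, negative on boron and positive on nitrogen. In `COc1ccccc1C[CH:5]=[O:4]` the carbonyl carbon C5 is double-bonded to O4, carries one hydrogen of its own and is attached through a methylene group to a benzene ring. That ring bears a methoxy group on the neighbouring ring position. The ring and the methoxy group hold none of the bonds that change.

The step drawn here, read from left to right, is a transfer of two hydrogens from an amine borane to a carbonyl group.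

Setting the two sides of the drawn reaction against each other gives the list of changes. H6 leaves N6 and H7 leaves B7, so H6-N6 and B7-H7 break. H6 arrives at O4 and H7 arrives at C5, so H6-O4 and H7-C5 form. In `COc1ccccc1C[CH2:5][OH:4]` the bond C5-O4 drops to a single bond. The second product, `[BH2:7][NH2:6]`, has two hydrogens on boron and two on nitrogen.

The structures leave three questions open. Where along the path does the transition state lie? How high does it stand? Do the four bonds that form and break change together or one after the other?

These questions are best taken while following the reaction from the reactant end. The level is B3LYP-D3(BJ)/def2-SVP in the gas phase and the energies are given in electronic energy, unless something else is named; a barrier is counted from the complex of the two partners. Bond orders are Wiberg bond orders in the IAO basis and charges are IAO charges.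

The atoms to watch are the two migrating hydrogens: H6, with its distances to N6 and O4, and H7, with its distances to B7 and C5. In the calculation, at 3% of the stretch of the path in which the bonds change the electronic energy at B3LYP-D3(BJ)/def2-SVP in the gas phase is 7.7 kcal/mol above the complex of the two partners, with H6-O4 at 1.67 Å (bond order 0.10), H7-C5 at 1.97 Å (0.08), H6-N6 at 1.04 Å (0.80), B7-H7 at 1.23 Å (0.88).

The next place to inspect is the top of the climb, and the position of that top comes first. The transition state lies at 38% of the stretch of the path in which the bonds change. Judged by how far the bond changes have come, the transition state is early. The same four distances deserve a look at this saddle point. Here, at 38% of the stretch of the path in which the bonds change the electronic energy at B3LYP-D3(BJ)/def2-SVP in the gas phase is 13.0 kcal/mol above the complex of the two partners, with H6-O4 at 1.35 Å (bond order 0.30), H7-C5 at 1.41 Å (0.41), H6-N6 at 1.16 Å (0.59), B7-H7 at 1.36 Å (0.53). The calculation puts the climb at a 13.0 kcal/mol barrier in electronic energy above the complex of the two partners at B3LYP-D3(BJ)/def2-SVP in the gas phase, next to a 15.9 kcal/mol barrier in electronic energy above the complex of the two partners at ωB97M-V/def2-TZVP//B3LYP-D3(BJ)/def2-SVP in the gas phase.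

The two migrating hydrogens can now be examined one at a time at this structure. Around H6, H6-O4 and H6-N6 are about equally far along at the transition state. Around H7, at the transition state, B7-H7 and H7-C5 are about equally far along. Comparing the two hydrogens with each other, at the transition state, B7-H7 is further along than H6-O4. For the two bonds that break, at the transition state, H6-N6 is less advanced than B7-H7.

That leaves the question of sequence along the whole stretch. Along the path the bonds change in one stage. The bonds can also be placed one by one, beginning with the pair around H7. B7-H7 is half changed at 40% of the stretch of the path in which the bonds change, and H7-C5 is half changed at 41% of that stretch. The pair around H6 comes next. H6-O4 is half changed at 45% of that stretch, and H6-N6 is half changed at 45% of that stretch.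

Past the saddle point, the four distances around the two hydrogens are worth reading once more. Next, at 75% of the stretch of the path in which the bonds change the electronic energy at B3LYP-D3(BJ)/def2-SVP in the gas phase is 4.7 kcal/mol below the complex of the two partners, with H6-O4 at 0.98 Å (bond order 0.76), H7-C5 at 1.12 Å (0.83), H6-N6 at 1.72 Å (0.12), B7-H7 at 1.74 Å (0.11). The point at 75% of that stretch is not the path's end: its energy stands 12.3 kcal/mol above the minimum at the product end of the path. The step has a reaction energy of -17.0 kcal/mol in electronic energy between the minima at the two ends of the path at B3LYP-D3(BJ)/def2-SVP in the gas phase.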